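I look at the drawing first: `C/[CH:4]=[CH:8]/[CH:7]=[CH2:2].C/[N:3]=[CH:5]/c1ccoc1>>C[C@@H:4]1[CH:8]=[CH:7][CH2:2][C@H:5](c2ccoc2)[N:3]1C`. C4 carries a methyl group. C2 is a bare methylene end. N3 carries a methyl group, and C5 carries the furyl group and one hydrogen.

As drawn, from left to right, this step is a hetero-Diels-Alder reaction of a diene with a heterodienophile.

C2-C5 and C4-N3 are the two new bonds, and they close a ring of six atoms as drawn. C5-N3 drops to a single bond. C2-C7 drops to a single bond. C8-C4 drops to a single bond. C7-C8 rises to a double bond. The transition state is endo, and its reacting atoms form a ring of six.

How hard should this be from the structures alone? The forecaster reasoned that the nitrogen lone pair would find no electron-withdrawing group to conjugate with. It judged the N-methyl group to be donating. It thought the furyl group would add polarizability but no real activation. The forecaster expected the barrier to stand above that of an activated partner. The forecaster reasoned that two pi bonds would give way to two sigma bonds, one of them a strong carbon-carbon bond. It expected the step to release energy.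

Now I need a convention before any energy: energies are given in electronic energy at ωB97M-V/def2-TZVP//B3LYP-D3(BJ)/def2-SVP in the gas phase and a barrier is counted from the separated molecules, unless something else is named. I commit to the first number, a barrier of 24.2 kcal/mol in electronic energy above the separated molecules at ωB97M-V/def2-TZVP//B3LYP-D3(BJ)/def2-SVP in the gas phase. The blind forecast of 30.0 kcal/mol for the barrier in electronic energy above the separated molecules at ωB97M-V/def2-TZVP//B3LYP-D3(BJ)/def2-SVP in the gas phase came out 5.8 kcal/mol too high.

I take the kinds of energy in turn. Zero-point energy comes first, and I write down a barrier of 26.0 kcal/mol in electronic energy with zero-point energy above the separated molecules at ωB97M-V/def2-TZVP//B3LYP-D3(BJ)/def2-SVP in the gas phase. At B3LYP-D3(BJ)/def2-SVP in the gas phase, electronic energy with zero-point energy in place of electronic energy raises the barrier, counted from the separated molecules, by 1.8 kcal/mol.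

The enthalpy of activation is the enthalpy difference between the saddle point and the starting point of the count, with zero-point and thermal energy added to the electronic energy. For this step I note a barrier of 25.1 kcal/mol in enthalpy above the separated molecules at ωB97M-V/def2-TZVP//B3LYP-D3(BJ)/def2-SVP in the gas phase. At B3LYP-D3(BJ)/def2-SVP in the gas phase, enthalpy in place of electronic energy moves the barrier, counted from the separated molecules, by 0.9 kcal/mol: the two values count as about the same.

Free energy comes after that, and I write down a barrier of 39.9 kcal/mol in free energy (harmonic, 1 atm) above the separated molecules at ωB97M-V/def2-TZVP//B3LYP-D3(BJ)/def2-SVP in the gas phase. At B3LYP-D3(BJ)/def2-SVP in the gas phase, free energy (harmonic, 1 atm) in place of electronic energy raises the barrier, counted from the separated molecules, by 15.7 kcal/mol. Now the low modes: I have a barrier of 40.3 kcal/mol in free energy (low modes after Grimme, 1 atm) above the separated molecules at ωB97M-V/def2-TZVP//B3LYP-D3(BJ)/def2-SVP in the gas phase. The standard state is the last switch, and I arrive at a barrier of 38.4 kcal/mol in free energy (low modes after Grimme, 1 M) above the separated molecules at ωB97M-V/def2-TZVP//B3LYP-D3(BJ)/def2-SVP in the gas phase. The harmonic counterpart stands at a barrier of 38.0 kcal/mol in free energy (harmonic, 1 M) above the separated molecules at ωB97M-V/def2-TZVP//B3LYP-D3(BJ)/def2-SVP in the gas phase.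

Now the zero of the count. The two partners can also start from a complex, the minimum at the reactant end of the path. I take a barrier of 25.5 kcal/mol in electronic energy above the complex of the two partners at ωB97M-V/def2-TZVP//B3LYP-D3(BJ)/def2-SVP in the gas phase. I want the gap between the two zeros as well.

Counted from the complex of the two partners the barrier in electronic energy at B3LYP-D3(BJ)/def2-SVP in the gas phase is 2.7 kcal/mol higher than counted from the separated molecules. One caution: in a basis of this size each partner borrows the other's basis functions once the two are close, which lowers the complex and the transition state by a few kcal/mol against the separated molecules (basis-set superposition).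

Last, I ask where the step leads. The step ends in a reaction energy of -25.2 kcal/mol in electronic energy between the minima at the two ends of the path at ωB97M-V/def2-TZVP//B3LYP-D3(BJ)/def2-SVP in the gas phase. The smaller basis gives a reaction energy of -22.0 kcal/mol in electronic energy between the minima at the two ends of the path at B3LYP-D3(BJ)/def2-SVP in the gas phase. The separated molecules give a reaction energy of -30.0 kcal/mol in electronic energy between the separate, relaxed molecules of the two sides at ωB97M-V/def2-TZVP//B3LYP-D3(BJ)/def2-SVP in the gas phase. The blind forecast of -20.0 kcal/mol for the reaction energy in electronic energy between the separate, relaxed molecules of the two sides at ωB97M-V/def2-TZVP//B3LYP-D3(BJ)/def2-SVP in the gas phase came out 10.0 kcal/mol too high.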